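Before any energy is quoted, what do the drawn structures say? In `C=[CH:8]C` the carbon C8 carries a methyl group, a terminal methylene end joined by a double bond, and the hydrogen H8. In `[NH+]#[C:1][NH:3][O-:9]` the carbon C1 is triply bonded to a protonated nitrogen and singly bonded to N3; N3 bears one hydrogen and the negatively charged oxygen O9. The product `[H]/N=[CH:1]/[NH:3][O:9][C:8](=C)C` tells which bonds must change. C8-H8 breaks. C1-H8 forms, and C8-O9 forms. The double bond from C8 to the methylene end and the methyl group on C8 are drawn in the product as they were in the reactant. At the saddle point the reacting atoms H8, C1, N3, O9 and C8 form a ring of five atoms.

Every geometry was optimised at B3LYP-D3(BJ)/def2-SVP in the gas phase; each other level is a single point on those geometries. A barrier means something only once its convention is fixed: barriers are counted from the separated molecules; unless something else is named they are given in electronic energy, in the gas phase, at B3LYP-D3(BJ)/def2-SVP.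

How high is the climb to this saddle point at the level of the geometries, and what do the other two levels give for it? The calculation finds a 19.8 kcal/mol barrier in electronic energy above the separated molecules at B3LYP-D3(BJ)/def2-SVP in the gas phase. The same hybrid taken in its plain form yields a 24.5 kcal/mol barrier in electronic energy above the separated molecules at B3LYP/def2-SVP//B3LYP-D3(BJ)/def2-SVP in the gas phase. The third level returns a 26.4 kcal/mol barrier in electronic energy above the separated molecules at M06-2X/def2-TZVP//B3LYP-D3(BJ)/def2-SVP in the gas phase.

How far does each of these stand from the value at the geometries' own level? For the second level, going from B3LYP-D3(BJ)/def2-SVP to B3LYP/def2-SVP//B3LYP-D3(BJ)/def2-SVP, in electronic energy in the gas phase, raises the barrier, counted from the separated molecules, by 4.7 kcal/mol. For the third, going from B3LYP-D3(BJ)/def2-SVP to M06-2X/def2-TZVP//B3LYP-D3(BJ)/def2-SVP, in electronic energy in the gas phase, raises the barrier, counted from the separated molecules, by 6.6 kcal/mol.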